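Bonds to track in `O(c1nccnc1CCC[CH:5](C)C)C.c1ccc2C([N:1]([O:3])C(c2c1)=O)=O>>n1ccnc(c1OC)CCC[C:5](C)C.c1cc2C(=O)[N:1]([OH:3])C(c2cc1)=O`: H5-O3 has to form, C5-H5 has to break.

In kind, the step is a hydrogen atom transfer to the phthalimide N-oxyl radical.

What sits on the reacting atoms? C5 carries H5, two methyl groups and a chain of three methylene groups. That chain runs to a six-membered ring with two nitrogen atoms and a methoxy group, so the ring stands three methylene groups away from C5. Apart from H5, every neighbour of C5 is a carbon. On the other partner, O3 is bonded to N1 and to nothing else in the phthalimide oxyl. N1 stands between two carbonyl groups in a five-membered ring, and that ring is fused to a benzene ring. The unpaired electron is drawn on O3 in the reactant and on C5 in the product.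

Open questions for later me: how long are the forming and breaking bonds at the transition state? What does N1-O3 do, drawn single on both sides? How large is the barrier, and where do the products lie?

For reference, the optimised structures have C5-H5 at 1.10 Å at the path's reactant end and H5-O3 measuring 0.99 Å in the path's last minimum. What does the saddle point look like? It shows H5-O3 measuring 1.27 Å and C5-H5 at 1.28 Å at the transition state.

Now N1-O3, the bond with no change in the drawing. The computation gives N1-O3 measuring 1.25 Å at the reactant end of the path, N1-O3 measuring 1.32 Å in the transition state and N1-O3 measuring 1.36 Å at the product end.

On to the energies: the zero is the complex of both partners, in gas-phase free energy (1 atm, 298 K, Grimme's treatment of low modes). Both geometries and energies were computed with OrbMol v2, which is a neural network potential. The potential was built to copy ωB97M-V/def2-TZVPD. A small network taught on like steps at the potential's target DFT level adjusted the electronic energies and left the geometries unchanged.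

What is the barrier? The step has a 16.8 kcal/mol barrier. And where do the products lie? The balance of the step is a 9.1 kcal/mol reaction energy, between the two end minima, the products lying together as one complex. Just one starting conformer and arrangement of the partners was followed. The thermal terms stem from the uncorrected potential.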